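I start with what the forecaster had. It saw the drawn reaction, `[H]/N=[C:6]([O:8][CH:4]=O)/[CH:3]=N/[H]>>N=[C:6]=[O:8].[H]/N=[CH:3]/[CH:4]=O`. It was told which bonds change, the method, and what was asked. It saw no energy, no length, no bond order. I put myself in the same seat and read the drawing.

The reactant is `[H]/N=[C:6](/[CH:3]=N/[H])[O:8][CH:4]=O`. C6 carries an imine nitrogen, the oxygen O8 and the carbon C3. O8 carries the formyl carbon C4. C3 is itself an imine carbon. The products are `N=[C:6]=[O:8]` and `[H]/N=[CH:3]/[CH:4]=O`. I trace what has to happen. C4-O8 breaks. C6-C3 breaks. C4-C3 forms. The formyl group therefore moves from O8 to C3, and the fragment around C6 and O8 leaves as its own molecule. The four reacting atoms are C4, O8, C6 and C3, and they close a ring of four at the transition state.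

Now the forecast. The forecaster reasoned that a shift of a formyl group through so small a ring should be geometrically awkward and electronically disfavoured. It expected a barrier well above that of a shift through a roomier cyclic arrangement. The forecaster thought that polar help would be scarce, since it judged the formyl carbon to be electrophilic and the imine carbon to be a weak nucleophile. In the forecaster's view the oxygen could leave only because the departing fragment would be stabilised by its own pi system. That was the route to its guess for the barrier.

For the geometry, the forecaster pictured the new carbon-carbon bond as roughly midway to formed at the saddle point, since the formyl carbon would have to reach across the small ring. It expected the old bond from the formyl carbon to oxygen to be appreciably stretched by then. With two bonds breaking, one forming and a fragmentation that it expected to cost energy, the forecaster judged that the transition state would look like neither end, so it should be central.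

Now I go through the calculation item by item. I take the geometry before any energy.

The new bond comes up for inspection. The optimised saddle point has a C4-C3 distance of 1.87 Å at the transition state, on the way to a C4-C3 distance of 1.50 Å at the product end of the path. On that length: the blind forecast of 2.05 Å for C4-C3 at the transition state came out 0.18 Å too long.

Next the bond from the formyl carbon to oxygen. It starts from a C4-O8 distance of 1.36 Å at the reactant end of the path. The saddle point shows a C4-O8 distance of 1.88 Å at the transition state. The forecast of 1.90 Å for C4-O8 came out 0.02 Å too long, which counts as a hit.

The remaining breaking bond closes the ring. I find a C6-C3 distance of 1.49 Å at the reactant end of the path and then a C6-C3 distance of 1.80 Å at the transition state. The vibration along the path has a single imaginary frequency of 793i cm-1.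

How far has each bond come? I need a convention here: by bond order is meant the Wiberg bond order in the IAO basis, by charge the IAO charge, at B3LYP-D3(BJ)/def2-SVP. For the new bond, C4-C3 has made 46% of its change in bond order at the transition state. For the carbon-carbon bond that goes, C6-C3 has made 49% of its change in bond order. For the bond to oxygen, C4-O8 has made 66% of its change in bond order. The fourth side of the ring has a C6-O8 bond order of 1.40. I also note that on average the three forming and breaking bonds stand at 54% of their change in bond order. As to where the saddle point lies between the two ends, the blind forecast that the transition state would be central holds: the transition state is central.

Only the energies are left. I fix the convention: unless something else is named, an energy here is an electronic energy at M06-2X/def2-TZVP on geometries from B3LYP-D3(BJ)/def2-SVP in the gas phase, and a barrier is counted from the minimum at the reactant end of the path. What does the fragmentation cost from end to end? The two minima give a reaction energy in electronic energy between the minima at the two ends of the path at M06-2X/def2-TZVP//B3LYP-D3(BJ)/def2-SVP in the gas phase that comes to 5.2 kcal/mol. Then the height of the saddle point. On the geometry's own method I get a 75.5 kcal/mol barrier in electronic energy above the minimum at the reactant end of the path at B3LYP-D3(BJ)/def2-SVP in the gas phase. A second functional yields a 77.8 kcal/mol barrier in electronic energy above the minimum at the reactant end of the path at ωB97M-V/def2-TZVP//B3LYP-D3(BJ)/def2-SVP in the gas phase. The reference method of this text has a 79.3 kcal/mol barrier in electronic energy above the minimum at the reactant end of the path at M06-2X/def2-TZVP//B3LYP-D3(BJ)/def2-SVP in the gas phase. Against this value, the blind forecast of 48.0 kcal/mol for the barrier in electronic energy above the minimum at the reactant end of the path at M06-2X/def2-TZVP//B3LYP-D3(BJ)/def2-SVP in the gas phase came out 31.3 kcal/mol too low.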